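Start with what the drawing shows: `CC[CH:9]=[N+:5]=[N-:7].COC(=O)C[C:2]#[C:8]C>>CC[C@H:9]1[N:5]=[N:7][C:8](C)=[C:2]1CC(=O)OC`. The diazo carbon C9 carries an ethyl group and one hydrogen, and N5 and N7 run on from it. On the alkyne, C2 carries a methylene that leads to a methyl ester, and C8 carries a methyl group. The ester stands one carbon away from the triple bond. C9-C2 and N7-C8 are the two bonds that form, and they close a ring of five atoms.

The step drawn here, read from left to right, is a 1,3-dipolar cycloaddition of a diazo compound to an alkyne.

From the structures alone, one would expect the alkyl-bearing diazo compound to react mostly through its highest occupied orbital. The forecaster reasoned that the distant ester would barely lower the accepting orbital of the alkyne. The forecaster judged the alkyne a poor partner for such a diazo compound. The forecaster reasoned that this mismatch and the substituents on both alkyne carbons would push the barrier up. Trading the strong alkyne pi bond for a ring double bond should release energy. The forecaster reasoned that the saturated ring carbon and the lost stabilisation of the diazo group would eat into that gain. A downhill step should still result.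

For numbers on all this, here the level is ωB97M-V/def2-TZVP//B3LYP-D3(BJ)/def2-SVP in the gas phase, energies are told in electronic energy and a barrier is measured from the separated molecules, save where something else is named. The climb to the saddle point comes out as a 13.8 kcal/mol barrier at ωB97M-V/def2-TZVP//B3LYP-D3(BJ)/def2-SVP in the gas phase, in electronic energy, above the separated molecules. The blind forecast of 22.0 kcal/mol for the barrier in electronic energy above the separated molecules at ωB97M-V/def2-TZVP//B3LYP-D3(BJ)/def2-SVP in the gas phase lies 8.2 kcal/mol over the calculated value.

Start the count at the complex that the two molecules form, and the same saddle point carries a 19.6 kcal/mol barrier at ωB97M-V/def2-TZVP//B3LYP-D3(BJ)/def2-SVP in the gas phase, in electronic energy, above the complex of the two partners. How far apart do the two zeros lie? Counted from the complex of the two partners the barrier in electronic energy at B3LYP-D3(BJ)/def2-SVP in the gas phase is 7.9 kcal/mol higher than counted from the separated molecules. One caution: in a basis of this size each partner borrows the other's basis functions once the two are close, which lowers the complex and the transition state by a few kcal/mol against the separated molecules (basis-set superposition).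

Now keep the structures and change the method. One set of structures, the saddle point and the minima on both sides as optimised at B3LYP-D3(BJ)/def2-SVP, gives a barrier in electronic energy above the separated molecules in the gas phase of 9.7 kcal/mol at B3LYP-D3(BJ)/def2-SVP, 17.8 kcal/mol at B3LYP/6-31G(d), 13.1 kcal/mol at M06-2X/6-311+G(d,p), 12.3 kcal/mol at PBE0-D3(BJ)/def2-TZVP and 13.8 kcal/mol at ωB97M-V/def2-TZVP. One by one, from B3LYP-D3(BJ)/def2-SVP to PBE0-D3(BJ)/def2-TZVP//B3LYP-D3(BJ)/def2-SVP the barrier, counted from the separated molecules, rises by 2.6 kcal/mol; both barriers are in electronic energy in the gas phase. Likewise, from B3LYP-D3(BJ)/def2-SVP to M06-2X/6-311+G(d,p)//B3LYP-D3(BJ)/def2-SVP the barrier, counted from the separated molecules, rises by 3.4 kcal/mol; both barriers are in electronic energy in the gas phase. And from B3LYP-D3(BJ)/def2-SVP to B3LYP/6-31G(d)//B3LYP-D3(BJ)/def2-SVP the barrier, counted from the separated molecules, rises by 8.1 kcal/mol; both barriers are in electronic energy in the gas phase.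

Last comes where the step leads. The step ends with a -61.1 kcal/mol reaction energy at ωB97M-V/def2-TZVP//B3LYP-D3(BJ)/def2-SVP in the gas phase, in electronic energy, between the separate, relaxed molecules of the two sides. The blind forecast of -38.0 kcal/mol for the reaction energy in electronic energy between the separate, relaxed molecules of the two sides at ωB97M-V/def2-TZVP//B3LYP-D3(BJ)/def2-SVP in the gas phase lies 23.1 kcal/mol over the calculated value. The path itself shows a -55.4 kcal/mol reaction energy at ωB97M-V/def2-TZVP//B3LYP-D3(BJ)/def2-SVP in the gas phase, in electronic energy, between the minima at the two ends of the path. The same path carries a -51.0 kcal/mol reaction energy at B3LYP-D3(BJ)/def2-SVP in the gas phase, in electronic energy, between the minima at the two ends of the path.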